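In `CO[c:9]1[cH:4][cH:3]oc(=O)[cH:7]1.C[C:1]#[C:8]C(F)(F)F>>CO[C:9]1=[CH:4][C@H:3]2OC(=O)[C@@H:7]1[C:1](C)=[C:8]2C(F)(F)F`, a methoxy group sits on C9 of the six-membered ring, whose ring neighbours there are C7 and C4. C7 stands next to the lactone carbonyl carbon, and C3 is bonded to the ring oxygen. On the other partner, C8 bears the trifluoromethyl group and C1 bears a methyl group. Two bonds form, C7-C1 and C3-C8, so the lactone ends up as a bridge between C3 and C7. The product has double bonds at C1-C8 and C9-C4.

The step drawn here, read from left to right, is a Diels-Alder reaction of a 2-pyrone with an alkyne.

How hard should this step be? The forecaster reasoned that the methoxy group would raise the occupied frontier orbital of the ring. It reasoned that the trifluoromethyl group would lower the empty orbital of the alkyne. The forecaster judged the pairing of C7 with C1 and C3 with C8 to be the matched one, so that the bias would help. It expected a cost from the delocalisation lost in the ring and from the bending of the stiff alkyne. It expected the bridging lactone to add a further cost early on. The barrier should stand somewhat above that of a simple activated diene with an activated alkene. The forecaster reasoned that turning the triple bond into two new sigma bonds should release much energy. It reasoned that the lost delocalisation and the bridged lactone would eat into that gain. The forecaster concluded that the step would be clearly but not overwhelmingly downhill.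

How high is the climb, then? Barriers are counted from the separated molecules; unless something else is named they are given in electronic energy, in the gas phase, at ωB97M-V/def2-TZVP//B3LYP-D3(BJ)/def2-SVP. The calculation finds a barrier of 23.4 kcal/mol in electronic energy above the separated molecules at ωB97M-V/def2-TZVP//B3LYP-D3(BJ)/def2-SVP in the gas phase. The blind forecast of 26.0 kcal/mol for the barrier in electronic energy above the separated molecules at ωB97M-V/def2-TZVP//B3LYP-D3(BJ)/def2-SVP in the gas phase lies 2.6 kcal/mol over the calculated value.

Where does the count begin? The separated molecules are one zero, and the complex of the two partners is another. The saddle point has a barrier of 28.6 kcal/mol in electronic energy above the complex of the two partners at ωB97M-V/def2-TZVP//B3LYP-D3(BJ)/def2-SVP in the gas phase. Counted from the complex of the two partners the barrier in electronic energy at B3LYP-D3(BJ)/def2-SVP in the gas phase is 8.5 kcal/mol higher than counted from the separated molecules. One caution: in a basis of this size each partner borrows the other's basis functions once the two are close, which lowers the complex and the transition state by a few kcal/mol against the separated molecules (basis-set superposition).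

What happens when the geometries stay and the method changes? The barrier in electronic energy above the separated molecules in the gas phase, always with the saddle point and the minima on both sides as optimised at B3LYP-D3(BJ)/def2-SVP, comes to 18.8 kcal/mol at B3LYP-D3(BJ)/def2-SVP, 22.5 kcal/mol at ωB97X-D/def2-SVP, 26.4 kcal/mol at ωB97X-D/def2-TZVP and 23.4 kcal/mol at ωB97M-V/def2-TZVP. Two of these entries can be read as shifts against the level of the geometries. In electronic energy in the gas phase, the change from B3LYP-D3(BJ)/def2-SVP to ωB97X-D/def2-SVP//B3LYP-D3(BJ)/def2-SVP raises the barrier, counted from the separated molecules, by 3.7 kcal/mol. In electronic energy in the gas phase, the change from B3LYP-D3(BJ)/def2-SVP to ωB97X-D/def2-TZVP//B3LYP-D3(BJ)/def2-SVP raises the barrier, counted from the separated molecules, by 7.6 kcal/mol.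

Where does the step lead? The path shows a reaction energy in electronic energy between the minima at the two ends of the path at B3LYP-D3(BJ)/def2-SVP in the gas phase that comes to -29.4 kcal/mol. The path also has a reaction energy in electronic energy between the minima at the two ends of the path at ωB97M-V/def2-TZVP//B3LYP-D3(BJ)/def2-SVP in the gas phase that comes to -34.5 kcal/mol. The step comes with a reaction energy in electronic energy between the separate, relaxed molecules of the two sides at ωB97M-V/def2-TZVP//B3LYP-D3(BJ)/def2-SVP in the gas phase that comes to -39.7 kcal/mol. The blind forecast of -22.0 kcal/mol for the reaction energy in electronic energy between the separate, relaxed molecules of the two sides at ωB97M-V/def2-TZVP//B3LYP-D3(BJ)/def2-SVP in the gas phase lies 17.7 kcal/mol over the calculated value.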